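Could you walk me through this step, and tell me how far its result carries to a further step of the same class?

Gladly. Start with the groups at the reacting atoms in `Brc1ccc([C:7]([CH:2]=[CH2:4])=[N+:5]=[N-:3])cc1>>Brc1ccc([C:7]2=[CH:2][CH2:4][N:3]=[N:5]2)cc1`: C7 bears a para-bromophenyl group, the diazo nitrogens N5 and N3, and a vinyl group whose inner carbon is C2 and whose terminal methylene carbon is C4. As drawn, from left to right, this step is a 1,5-electrocyclisation of a vinyldiazo compound to a 3H-pyrazole.

The reactant is an open-chain molecule. In it, N5 is the central nitrogen with the formal positive charge, and N3 is the terminal nitrogen with the formal negative charge. The two ends of the chain are N3 and C4, each with an open position for a new partner in the drawing. The new bond is C4-N3, and it closes the ring of the product. That product is a neutral five-membered ring. Its atoms run C7, C2, C4, N3, N5 and back to C7. C2-C7 rises to a double bond, and C4-C2 drops to a single bond. The link between C7 and N5 is drawn double on the left and single on the right. No bond breaks as drawn. In the ring, C4 is the saturated carbon with its two hydrogens, and C7 carries the para-bromophenyl group.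

The two levels differ in how the energy is computed, not in the structures: the geometries are those of B3LYP-D3(BJ)/def2-SVP; the comparison is of electronic energies in the gas phase; each reaction energy is taken between the reactant and the product, each at its lowest located minimum. This step's reaction energy is -8.8 kcal/mol at B3LYP-D3(BJ)/def2-SVP and -15.5 kcal/mol at ωB97M-V/def2-TZVP; that is a shift of -6.7 kcal/mol. Within the class, over 97 counted steps, the median shift is -6.7 kcal/mol and eight of ten fall between -7.8 kcal/mol and -5.7 kcal/mol; this step, one of those counted, lies inside that span. As to a further step of the class, take 6.7 kcal/mol off the value at B3LYP-D3(BJ)/def2-SVP, and the result estimates that step's reaction energy at ωB97M-V/def2-TZVP; 1.1 kcal/mol is the margin (how far that span reaches from its median); what the margin covers is the shift's spread among the counted steps, not the error of either level. Worked on this step, -8.8 kcal/mol less 6.7 kcal/mol makes -15.5 kcal/mol: the value at ωB97M-V/def2-TZVP, to the tenth.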